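Start with the drawing: `N#C[C:7]1=[C:3](C(F)(F)F)[C@H:5]2O[C@@H:6]1[CH:9]=[CH:1]2`. The cyano group sits on C7 and the trifluoromethyl group on C3, with a double bond between those two carbons. C1 and C9 are also joined by a double bond, but they carry hydrogen and nothing else. C5 and C6 are the bridgeheads. Each holds one hydrogen and the bridging oxygen; C5 is bonded to C3 and C1, and C6 to C7 and C9. So the molecule is a six-membered carbon ring spanned by one oxygen, with a substituted two-carbon bridge and a bare one.

Two exits, then. The first is `N#C[C:7]1=[C:3](C(F)(F)F)[C@H:5]2O[C@@H:6]1[CH:9]=[CH:1]2>>N#C[C:7]#[C:3]C(F)(F)F.o1[cH:5][cH:1][cH:9][cH:6]1`. Here C5-C3 and C6-C7 break, and C3-C7 becomes the triple bond of the departing alkyne. C5-C1 and C9-C6 rise to double bonds, and C1-C9 drops to a single bond, which leaves bare furan. The second is `N#C[C:7]1=[C:3](C(F)(F)F)[C@@H:5]2O[C@H:6]1[CH:9]=[CH:1]2>>N#C[c:7]1[c:3](C(F)(F)F)[cH:5]o[cH:6]1.[CH:1]#[CH:9]`. Here C5-C1 and C6-C9 break, and C1-C9 becomes the triple bond of acetylene. C5-C3 and C7-C6 rise to double bonds, and C3-C7 drops to a single bond, which leaves a furan carrying both groups. In both exits the oxygen stays bonded to C5 and C6. The reactants drawn for the two exits are mirror images, but either enantiomer can take either exit.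

The forecaster reasoned that a transition state of this kind would resemble the diene and dienophile it falls apart into. It reasoned that the barrier would depend on how well the departing alkyne could engage the furan. The forecaster argued that acetylene would be a poor dienophile. It reasoned that a furan keeping both groups would be drained of electrons. The forecaster expected that the two groups leaving together would make an electron-poor alkyne, well paired with an electron-rich furan. It thought that both groups would stabilise C3 and C7 as C5-C3 and C6-C7 stretched. The forecaster expected that the path shedding the substituted bridge would have the lower barrier, and it guessed a size for the margin.

Barriers are counted from the reactant at its lowest located minimum; unless something else is named they are given in electronic energy, in the gas phase, at ωB97M-V/def2-TZVP//B3LYP-D3(BJ)/def2-SVP. The blind forecast that the loss of more substituted bridge path would have the lower barrier holds: the barrier in electronic energy above the reactant at its lowest located minimum at ωB97M-V/def2-TZVP//B3LYP-D3(BJ)/def2-SVP in the gas phase on the loss of less substituted bridge path, 42.3 kcal/mol, is higher than that on the loss of more substituted bridge path, 38.7 kcal/mol. As for the size of the gap, the blind forecast of 6.0 kcal/mol for the gap by which the loss of more substituted bridge path would lie below the other, both barriers taken in electronic energy above the reactant at its lowest located minimum at ωB97M-V/def2-TZVP//B3LYP-D3(BJ)/def2-SVP in the gas phase, came out 2.4 kcal/mol too large.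

Now the transition states. For what follows, bond orders are Wiberg bond orders in the IAO basis, at B3LYP-D3(BJ)/def2-SVP. Take the path that sheds C3 and C7. C5-C3 has made 48% of its change in bond order at the transition state of the loss of more substituted bridge path, and C6-C7 has made 75% of its change in bond order. C6-C7 is further along than C5-C3 at the transition state of the loss of more substituted bridge path, and the transition state of the loss of more substituted bridge path is late.

Then the path that sheds C1 and C9. C5-C1 has made 62% of its change in bond order at the transition state of the loss of less substituted bridge path, and C6-C9 has made 58% of its change in bond order. In the calculation, the transition state of the loss of less substituted bridge path is central.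

With both saddle points in view, the loss of more substituted bridge path is favoured over the loss of less substituted bridge path, of the paths computed. In numbers, the barrier in electronic energy above the reactant at its lowest located minimum at ωB97M-V/def2-TZVP//B3LYP-D3(BJ)/def2-SVP in the gas phase of the loss of more substituted bridge path lies 3.6 kcal/mol below that of the loss of less substituted bridge path.

How far have the breaking bonds come overall on each path? The mean share of their change in bond order that the two breaking bonds have made at the transition state of the loss of less substituted bridge path, 60%, and that at the transition state of the loss of more substituted bridge path, 61%, are about the same. And how evenly do the two bonds of each path go? The synchronicity at the transition state of the loss of more substituted bridge path, 0.78, is smaller than that at the transition state of the loss of less substituted bridge path, 0.97.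

Next, the product sides of the two exits. The reaction energy in electronic energy between the separate, relaxed molecules of the two sides at ωB97M-V/def2-TZVP//B3LYP-D3(BJ)/def2-SVP in the gas phase on the loss of less substituted bridge path, 16.6 kcal/mol, is lower than that on the loss of more substituted bridge path, 24.7 kcal/mol. One more look at the two barriers: the barrier in electronic energy above the reactant at its lowest located minimum at B3LYP-D3(BJ)/def2-SVP in the gas phase on the loss of less substituted bridge path, 37.8 kcal/mol, is higher than that on the loss of more substituted bridge path, 29.7 kcal/mol.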